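`Cc1nn(-c2ccc(F)cc2F)c2c1[C:6](=[O:1])CC(C)(C)C2.[RuH:3]<-1<-2<-3<-4<-5<-6([O]CC[NH:5]6C)<-[c]6(C)[cH]5[cH]1[c]4(C(C)C)[cH]3[cH]26>>Cc1nn(-c2ccc(F)cc2F)c2c1[C@H:6]([OH:1])CC(C)(C)C2.[Ru:3]<-1<-2<-3<-4<-56([O]CC[N:5]6C)<-[cH]6[c]1(C)[cH]2[cH]3[c]4(C(C)C)[cH]65` From the fluorine atoms at the ortho and para positions of the phenyl ring, the drawing runs through a ring nitrogen into a methylpyrazole. That pyrazole is fused to a carbocycle, in which a methylene group, a carbon with twin methyl groups and a second methylene group lead round to the carbonyl carbon C6 and its oxygen O1. The neural network potential OrbMol v2 produced the energies and geometries. The second molecule in the drawing holds the metal, Ru3. The ligands of Ru3 at the start include cymene and an amino alkoxide. Arrows mark atoms through which ligands lend electrons to the metal, and neighbouring carbons with arrows are held side-on as one unit. Here the arene carries a methyl group and an isopropyl group para to each other. The alkoxide oxygen sits on Ru3, an ethane bridge leads from it to N5, and N5 bonds to Ru3 and completes the chelate ring. N5 also bears a methyl group and H5, while H3 sits on Ru3. The two drawn molecules lie together as a single complex at the start and at the end. By the drawing, C6-H3 and O1-H5 form, and Ru3-H3 and N5-H5 break. The step is a transfer of two hydrogens, one from ruthenium and one from nitrogen, to a carbonyl group. The drawing leaves several matters open. Which way does the carbonyl partner lie against the metal fragment? Do H5 and H3 cross in step, or does one go first? Does anything lie between the ketone complex and the alcohol complex? This is one step of the cycle, from a complex treated as formed. In the arrangement computed, the aromatic ring on C6 faces the ring ligand of Ru3. Bond lengths at the start and the end are left out, as too few were checked. C6-H3 is 1.20 Å in the transition state, and O1-H5 is 1.31 Å at the saddle point. Ru3-H3 stands at 1.91 Å in the transition state, and at the saddle point N5-H5 stands at 1.19 Å. O1-C6 comes to 1.34 Å in the transition structure, and Ru3-N5 comes to 2.11 Å in the transition state. At the saddle point the angle Ru3-H3-C6 comes to 156°, and the angle N5-H5-O1 is 168° at the saddle. At this saddle point the hydride has already crossed and the proton is the atom that moves. The path runs through to the alcohol, and it is less sure that no ion pair, with the hydride alone moved, lies on the way behind a saddle point of its own. OrbMol v2 was trained to match ωB97M-V with def2-TZVPD. The electronic energies include no zero-point energy, and a hydrogen moves in this step. Counting starts at the first minimum, in gas-phase electronic energy; a small network trained on related steps at ωB97M-V/def2-TZVPD corrected the electronic energies. The step takes a climb of 21.2 kcal/mol to the saddle point. A single arrangement and conformer of the partners was followed, and a lower one may exist. The end lies 6.1 kcal/mol above the start, which leaves a barrier of 15.1 kcal/mol for the way back.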